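`COc1ccccc1[C:2]1=[CH:6][C@H:4](C)[N:8]=[N:7][CH2:1]1`

The methoxyphenyl ring sits on C2 and a methyl group sits on C4, while C1 is a plain methylene, as drawn here: `COc1ccccc1[C:2]1=[CH:6][C@H:4](C)[N:8]=[N:7][CH2:1]1>>COc1ccccc1[C:2](/[CH:6]=[CH:4]\C)=[CH2:1].[N:8]#[N:7]`. C2 is double-bonded to C6. N7 is bound to C1 and N8 to C4, and the two nitrogens are double-bonded to each other inside a six-membered ring. C1-N7 and C4-N8 break, and the two nitrogens leave as dinitrogen. In the carbon chain, C4-C6 rises to a double bond, C2-C1 rises to a double bond, and C6-C2 drops to a single bond.

As drawn, from left to right, this step is a retro-Diels-Alder loss of dinitrogen from a 3,6-dihydropyridazine to a diene.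

From the structures one would expect the aryl group on C2 to ease the barrier by conjugating with the developing diene. The forecaster reasoned that the methyl group on C4 would ease the lengthening of C4-N8. It reasoned that dinitrogen as the leaving fragment would help the barrier as well. The forecaster reasoned that the new nitrogen-nitrogen triple bond and the aryl-conjugated diene would outweigh the two carbon-nitrogen bonds lost. It expected the cis double bond between C6 and C4 to temper this slightly.

Before any value, a note for later: energies are given in electronic energy at ωB97M-V/def2-TZVP//B3LYP-D3(BJ)/def2-SVP in the gas phase, unless something else is named, and a barrier is counted from the reactant at its lowest located minimum. The calculation arrives at a barrier in electronic energy above the reactant at its lowest located minimum at ωB97M-V/def2-TZVP//B3LYP-D3(BJ)/def2-SVP in the gas phase that comes to 20.1 kcal/mol. On the height of the saddle point, the blind forecast of 31.0 kcal/mol for the barrier in electronic energy above the reactant at its lowest located minimum at ωB97M-V/def2-TZVP//B3LYP-D3(BJ)/def2-SVP in the gas phase came out 10.9 kcal/mol too high.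

Now the ladder of energy kinds, starting from that bare electronic value. Next on the ladder comes a barrier in electronic energy with zero-point energy above the reactant at its lowest located minimum at ωB97M-V/def2-TZVP//B3LYP-D3(BJ)/def2-SVP in the gas phase that comes to 18.3 kcal/mol. Enthalpy is the following rung, with a barrier in enthalpy above the reactant at its lowest located minimum at ωB97M-V/def2-TZVP//B3LYP-D3(BJ)/def2-SVP in the gas phase that comes to 18.6 kcal/mol. The free energy rung brings a barrier in free energy (harmonic, 1 atm) above the reactant at its lowest located minimum at ωB97M-V/def2-TZVP//B3LYP-D3(BJ)/def2-SVP in the gas phase that comes to 18.0 kcal/mol. Swapping the treatment of the low modes leaves us with a barrier in free energy (low modes after Grimme, 1 atm) above the reactant at its lowest located minimum at ωB97M-V/def2-TZVP//B3LYP-D3(BJ)/def2-SVP in the gas phase that comes to 18.1 kcal/mol. A standard state fixes the reference for a free energy, which for a dissolved species is a chosen concentration of solute. With a molar reference, the harmonic treatment has a barrier in free energy (harmonic, 1 M) above the reactant at its lowest located minimum at ωB97M-V/def2-TZVP//B3LYP-D3(BJ)/def2-SVP in the gas phase that comes to 18.0 kcal/mol. The low-mode treatment at that reference has a barrier in free energy (low modes after Grimme, 1 M) above the reactant at its lowest located minimum at ωB97M-V/def2-TZVP//B3LYP-D3(BJ)/def2-SVP in the gas phase that comes to 18.1 kcal/mol. Seen from the geometry level alone, going from electronic energy to free energy (low modes after Grimme, 1 atm) at B3LYP-D3(BJ)/def2-SVP in the gas phase lowers the barrier, counted from the reactant at its lowest located minimum, by 2.0 kcal/mol.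

Where does the count start? The minimum at the reactant end of the path is a zero of its own. The saddle point then stands at a barrier in electronic energy above the minimum at the reactant end of the path at ωB97M-V/def2-TZVP//B3LYP-D3(BJ)/def2-SVP in the gas phase that comes to 16.6 kcal/mol.

Now where the step leads. The path ends with a -36.3 kcal/mol reaction energy in electronic energy between the minima at the two ends of the path at ωB97M-V/def2-TZVP//B3LYP-D3(BJ)/def2-SVP in the gas phase. The same path also has a -31.3 kcal/mol reaction energy in electronic energy between the minima at the two ends of the path at B3LYP-D3(BJ)/def2-SVP in the gas phase. The separated molecules give a -31.8 kcal/mol reaction energy in electronic energy between the separate, relaxed molecules of the two sides at ωB97M-V/def2-TZVP//B3LYP-D3(BJ)/def2-SVP in the gas phase. The blind forecast of -46.0 kcal/mol for the reaction energy in electronic energy between the separate, relaxed molecules of the two sides at ωB97M-V/def2-TZVP//B3LYP-D3(BJ)/def2-SVP in the gas phase came out 14.2 kcal/mol too low.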